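`[H]/N=[CH:1]\[CH:6]=C.[H]/N=[C:4](\C)[NH2:9]`

I start with what is drawn. C1 carries a hydrogen and an imine nitrogen, and it is bonded to C6, the inner carbon of a vinyl group. C4 carries an imine nitrogen, a methyl group and the amino nitrogen N9. The reaction as drawn is `[H]/N=[CH:1]\[CH:6]=C.[H]/N=[C:4](\C)[NH2:9]>>[H]/N=[C:4](\C)[CH:6]=C.[H]/N=[CH:1]\[NH2:9]`. So the vinyl group goes from C1 to C4, and the amino group goes from C4 to C1. Two bonds form: C4-C6 and N9-C1. Two bonds break: C1-C6 and C4-N9. C1, C6, C4 and N9 make up a ring of four atoms at the transition state.

What would one expect from these structures alone? The forecaster judged a four-centre exchange of sigma bonds electronically unfavourable. It expected a barrier above the cost of a polar addition. The forecaster reasoned that the lone pair of N9 would reach toward the imine carbon C1. As C4-N9 weakened, C4 should become electron-poor. The vinyl carbon C6 should then migrate onto C4. The forecaster thought the migrating carbon would bridge both centres for a while. It concluded that C4-C6 would form before C1-C6 broke, with the rupture of C1-C6 as the last event. A late transition state should result, with the new carbon-carbon bond largely in place. The forecaster pictured a two-stage course through one transition state: a first region of N9 engaging C1, then the vinyl migration.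

Now I walk the path from the reactant end. Energies are given in electronic energy at B3LYP-D3(BJ)/def2-SVP in the gas phase, unless something else is named, and a barrier is counted from the complex of the two partners. The bond orders are of Wiberg's kind, in the IAO basis and the charges are IAO charges.

I look at N9-C1 and C4-C6. At 1% of the stretch of the path in which the bonds change the electronic energy at B3LYP-D3(BJ)/def2-SVP in the gas phase is 31.7 kcal/mol above the complex of the two partners, with C4-C6 at 2.84 Å (bond order 0.00), N9-C1 at 2.11 Å (0.16), C1-C6 at 1.51 Å (1.01), C4-N9 at 1.38 Å (1.13).

Where does the transition state lie? The transition state comes at 44% of the stretch of the path in which the bonds change. How far have the four bonds moved there? The blind forecast that the transition state would be late does not hold: the four forming and breaking bonds have made 48% of their change in bond order at the transition state, on average: by that measure (under 40% early, over 60% late) it is central; where it lies on the way, in per cent of the stretch, is another measure. Now the two carbon bonds at C6. At the transition state, C1-C6 is further along than C4-C6.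

Next, the height of that saddle. The calculation gives a barrier in electronic energy above the complex of the two partners at ωB97M-V/def2-TZVP//B3LYP-D3(BJ)/def2-SVP in the gas phase that comes to 94.1 kcal/mol. Beside it stands a barrier in electronic energy above the complex of the two partners at B3LYP-D3(BJ)/def2-SVP in the gas phase that comes to 91.4 kcal/mol. The blind forecast of 50.0 kcal/mol for the barrier in electronic energy above the complex of the two partners at B3LYP-D3(BJ)/def2-SVP in the gas phase was 41.4 kcal/mol too low.

Is there one stage or two? The blind forecast that the path would run in two stages does not hold: the path runs in one stage.

Do the bonds change together or one after the other? The forecast that C4-C6 would change before C1-C6 along the path does not hold: along the path C1-C6 changes before C4-C6. I check the two carbon bonds on the stretch. C1-C6 reaches half of its change at 36% of the stretch of the path in which the bonds change, and C4-C6 reaches half of its change at 56% of that stretch. The two nitrogen bonds come next. N9-C1 reaches half of its change at 26% of that stretch, and C4-N9 reaches half of its change at 79% of that stretch.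

I look at C1-C6 and C4-N9 once more. At 50% of the stretch of the path in which the bonds change the electronic energy at B3LYP-D3(BJ)/def2-SVP in the gas phase is 90.4 kcal/mol above the complex of the two partners, with C4-C6 at 2.16 Å (bond order 0.37), N9-C1 at 1.49 Å (0.87), C1-C6 at 2.24 Å (0.22), C4-N9 at 1.51 Å (0.84). At 50% of that stretch the path is not yet at its end: the energy there lies 91.0 kcal/mol above the minimum at the product end of the path. For the whole step I have a reaction energy of -0.6 kcal/mol in electronic energy between the minima at the two ends of the path at B3LYP-D3(BJ)/def2-SVP in the gas phase.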